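`COC(OC)[C@H:4]1[N:8]=[C:9](OC)[CH2:6]1`

Groups first. C4 carries a dimethoxymethyl group and one hydrogen, and it is bonded to N8 and C6. C9 carries a methoxy group, and it is bonded to N8 and C6 as well. C6 is a methylene with two hydrogens and has no other substituent. N8 has only its two ring neighbours. The two oxygens of the dimethoxymethyl group stand one carbon away from C4, whereas the methoxy oxygen is bonded directly to C9.

The step as drawn: `COC(OC)[C@H:4]1[N:8]=[C:9](OC)[CH2:6]1>>COC(OC)/[CH:4]=[N:8]\[C:9](OC)=[CH2:6]`.

As drawn, from left to right, this step is a four-electron ring opening of a 1-azetine.

Now the two sides against each other. The left side has a four-membered ring, made of one nitrogen and three carbons, and the right side has no ring. C6-C4 breaks, and it is the only bond that goes. C6-C9 rises to a double bond, N8-C4 rises to a double bond, and C9-N8 drops to a single bond. N8 has a double bond on both sides of the arrow, to C9 on the left and to C4 on the right. The methoxy group stays on C9 and the dimethoxymethyl group stays on C4. C4 is a stereocentre on the left, and on the right it is not.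

For the changes in bonding, the bond orders are of Wiberg's kind, in the IAO basis.

Open questions. Does the path pass through an intermediate, or does it run over a single saddle point? Where on the stretch of bond change does the transition state lie, and how high does it stand? What state is C6-C4 in at that spot?

For the energies: the level is B3LYP-D3(BJ)/def2-SVP in the gas phase and the energies are given in electronic energy, unless something else is named; a barrier is counted from the minimum at the reactant end of the path.

On the form of the path, the path runs in one stage.

The bond to watch is C6-C4, the one that breaks. Near the start of the stretch, at 2% of the stretch of the path in which the bonds change the electronic energy at B3LYP-D3(BJ)/def2-SVP in the gas phase is 13.7 kcal/mol above the minimum at the reactant end of the path, with C6-C4 at 1.72 Å (bond order 0.93).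

Next, the top of the path. The transition state comes at 53% of the stretch of the path in which the bonds change, and judged by how far the bond changes have come, the transition state is central.

The thing to look at there is the same bond. At 53% of the stretch of the path in which the bonds change the electronic energy at B3LYP-D3(BJ)/def2-SVP in the gas phase is 39.4 kcal/mol above the minimum at the reactant end of the path, with C6-C4 at 2.20 Å (bond order 0.52). C6-C4 reaches half of its change at 52% of the stretch of the path in which the bonds change.

Then the height of that saddle point. The climb comes out as a barrier in electronic energy above the minimum at the reactant end of the path at B3LYP-D3(BJ)/def2-SVP in the gas phase that comes to 39.4 kcal/mol. Beside it stands a barrier in electronic energy above the minimum at the reactant end of the path at ωB97M-V/def2-TZVP//B3LYP-D3(BJ)/def2-SVP in the gas phase that comes to 43.3 kcal/mol.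

Over the top now: what is left of C6-C4 towards the other end of the stretch? At 96% of the stretch of the path in which the bonds change the electronic energy at B3LYP-D3(BJ)/def2-SVP in the gas phase is 25.8 kcal/mol above the minimum at the reactant end of the path, with C6-C4 at 2.53 Å (bond order 0.16).

The point at 96% of that stretch is not the path's end: its energy stands 20.2 kcal/mol above the minimum at the product end of the path. The calculation gives a reaction energy of 5.6 kcal/mol in electronic energy between the minima at the two ends of the path at B3LYP-D3(BJ)/def2-SVP in the gas phase.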